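Which bonds have to be made and which broken when these two molecules react, `CC(=O)/[CH:8]=[N+:7](\C)[CH2-:9].CO[C:1](C)=[CH2:3]>>CO[C@@:1]1(C)[C@@H:8](C(C)=O)[N:7](C)[CH2:9][CH2:3]1`?

As drawn, from left to right, this step is a 1,3-dipolar cycloaddition of an azomethine ylide to an alkene.

Two bonds have to be made, C8-C1 and C9-C3, and the drawing marks none as broken outright. The ylide `CC(=O)/[CH:8]=[N+:7](\C)[CH2-:9]` has three reacting atoms in a chain, C8, N7 and C9. C8 carries one hydrogen and an acetyl group and is double-bonded to N7. N7 carries a methyl group and the formal positive charge. C9 is a methylene end with the formal negative charge. The alkene `CO[C:1](C)=[CH2:3]` has its double bond between C1 and C3: C1 carries a methoxy group and a methyl group, and C3 is a methylene end with two hydrogens. C8-C1 forms between the acetyl-bearing carbon and the methoxy-bearing carbon, and C9-C3 forms between the two methylene ends. C1-C3 drops to a single bond, and the carbon-nitrogen double bond of the ylide is drawn single in the product. The product `CO[C@@:1]1(C)[C@@H:8](C(C)=O)[N:7](C)[CH2:9][CH2:3]1` has a new five-membered ring of C1, C8, N7, C9 and C3, with no formal charge left on N7 or C9.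

In the steps of this class two molecules meet at the saddle point; either barrier is a height above the separated molecules; energies, harmonic frequencies and geometries are from B3LYP-D3(BJ)/def2-SVP, gas phase. The transition state computed for this step is the exo one; the endo one lies lower in energy. Endo and exo go by the alkene's methyl group here, and not by its ether group. Vibrations keep half a quantum each even at absolute zero: the zero-point energy; its change on the way to the saddle point goes into the barrier. In electronic energy the barrier is 4.8 kcal/mol, with zero-point energy 6.0 kcal/mol: this step's correction comes to +1.2 kcal/mol. The class is counted over 170 steps: their median correction is +1.5 kcal/mol, and four in five of them fall between +1.1 kcal/mol and +1.9 kcal/mol; the step told here lies inside that range. The class's lesson for a further step: electronic barrier plus 1.5 kcal/mol for the barrier with zero-point energy; a margin of 0.4 kcal/mol covered at least four in five counted steps. 4.8 kcal/mol plus 1.5 kcal/mol makes 6.3 kcal/mol; computed: 6.0 kcal/mol; the gap, 0.3 kcal/mol, lies inside the margin.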